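The bonds to be made and broken are read from the labelled reaction `Fc1cc(F)cc([S@@:4]([S:7][CH3:1])=[O:5])c1>>[CH2:1]=[S:7].Fc1cc(F)cc([S:4][OH:5])c1`. As drawn, from left to right, this step is a syn elimination of a thiosulfinate over five centres, giving a thiocarbonyl compound and a sulfenic acid. One bond forms, H1-O5, and two break, H1-C1 and S7-S4, while C1-S7 rises to a double bond. In the reactant, S4 carries O5, S7 and a phenyl ring with fluorine atoms at both positions meta to S4. S4 is a stereocentre as drawn. S7 links S4 to the methyl carbon C1, and H1 is one of the three hydrogens on C1. H1 passes from C1 to O5. C1 appears in the first product as a methylene carbon with two hydrogens, and S7 has C1 as its one neighbour in that two-heavy-atom molecule, thioformaldehyde. In the sulfenic acid, S4 has two neighbours, the ring carbon and O5, and O5 bears the former H1 as a hydroxyl group. O5 is drawn with a double bond to sulfur in the reactant and a single bond to sulfur in the product. S4 has no stereodescriptor in the product. The geometries are those optimised in the gas phase, and a solvent model enters by single-point energies on them; every barrier is taken from the reactant at its lowest located minimum; the level is B3LYP-D3(BJ)/def2-SVP throughout, and the kind of energy is electronic. The barrier of this step is 18.0 kcal/mol in the gas phase, 18.9 kcal/mol in a conductor-like polarizable continuum model of acetonitrile: a change of +0.9 kcal/mol. Among the steps counted for the class, 89 in all, the barrier shifts by a median of +0.9 kcal/mol, in eight of ten steps by +0.1 kcal/mol to +1.5 kcal/mol; this step belongs to those counted and lies within that span. Where a further step of this class comes in, the barrier in the conductor-like model of acetonitrile is estimated as the one in the gas phase plus 0.9 kcal/mol; the margin that goes with the estimate is 0.8 kcal/mol (so far does the span reach from its median); the margin tells how well the one medium's barrier can stand in for the other's, nothing on the continuum model's accuracy; with 0.8 kcal/mol of margin on 0.9 kcal/mol, eight cases of ten share the sign of the shift, while its size runs from +0.1 kcal/mol to +1.5 kcal/mol. For the step at hand, 18.0 kcal/mol plus 0.9 kcal/mol gives 18.9 kcal/mol, the very value computed in the conductor-like model of acetonitrile, to the tenth; had nothing been added, 0.9 kcal/mol would lie between the two. The def2-SVP basis is too small for the bonds of oxidised sulfur. With the geometries unchanged, a better level, ωB97M-V/def2-TZVP, gives this step a gas-phase barrier of 29.8 kcal/mol.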